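Which bonds change when this dimethoxy pyranone gives up carbon dioxide, and how high is the barrier of that step?

Begin with the groups at the reacting atoms in `CO[C:7]1=[C:6](OC)[CH2:9][C:5](=O)[O:8][CH2:2]1>>CO[C:7]([C:6](OC)=[CH2:9])=[CH2:2].O=[C:5]=[O:8]`: C6 and C7 each carry a methoxy group, and C5 is the carbonyl carbon of a cyclic ester. As drawn, from left to right, this step is a retro-hetero-Diels-Alder loss of carbon dioxide from a 3,6-dihydro-2-pyranone to a diene. The reactant is a six-membered ring, made up of C7, C6, C9, C5, O8 and C2. C6 and C7 share the double bond of the ring. C9 is a methylene carbon between C6 and C5, while C2 is a methylene carbon between C7 and the ring oxygen O8, which is also bonded to C5. Two bonds break: C9-C5 and C2-O8. C5 leaves with O8 and its carbonyl oxygen as carbon dioxide, the second product, and O8-C5 rises to a double bond. The four carbons C9, C6, C7 and C2 make up the diene, the first product: C9-C6 rises to a double bond, C7-C2 rises to a double bond, and C6-C7 drops to a single bond.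

Every barrier is taken from the reactant at its lowest located minimum; nothing was optimised in a solvent model: the gas-phase geometries are kept, and the energy in such a model is computed on them as they are; one level serves throughout, B3LYP-D3(BJ)/def2-SVP, and the energies are electronic. For this step the calculation gives a barrier of 32.0 kcal/mol in the gas phase and of 25.8 kcal/mol in a conductor-like polarizable continuum model of acetonitrile: the change of medium shifts the barrier by -6.2 kcal/mol. Looking at all 493 counted steps of this class, the shift of the barrier has -2.4 kcal/mol as its median and -4.2 kcal/mol to -0.8 kcal/mol as the span of eight in ten; this step, itself counted, lies below that span. If a further step of this class is in question, the barrier in the conductor-like model of acetonitrile is estimated as the one in the gas phase less 2.4 kcal/mol, the margin being 1.8 kcal/mol (so far does the span reach from its median); the margin speaks of the shift alone and leaves open whether the continuum model is right; at 1.8 kcal/mol the margin is over half of the median's 2.4 kcal/mol: the rule says which way the barrier shifts rather than how far. Taking this step as the case, 32.0 kcal/mol less 2.4 kcal/mol is 29.6 kcal/mol; in the conductor-like model of acetonitrile the calculation finds 25.8 kcal/mol, so that 3.8 kcal/mol lies between the two, outside the margin; without the 2.4 kcal/mol of the rule the gap is 6.2 kcal/mol.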